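`O=C1CC[N+:9](=[CH2:5])[N-:7]1.C/[CH:2]=[CH:8]\OC(F)(F)F`

The drawing puts a carbonyl group next to N7, a methyl group on C2 and a trifluoromethoxy group on C8: `O=C1CC[N+:9](=[CH2:5])[N-:7]1.C/[CH:2]=[CH:8]\OC(F)(F)F>>C[C@H:2]1[CH2:5][N:9]2CCC(=O)[N:7]2[C@H:8]1OC(F)(F)F`. As drawn, from left to right, this step is a 1,3-dipolar cycloaddition of an azomethine imine to an alkene. The first molecule, `[CH2:5]=[N+:9]1CCC(=O)[N-:7]1`, is a five-membered ring of N7, N9, two methylene carbons and the carbonyl carbon, with the carbonyl carbon bonded directly to N7. N7 carries the negative charge. N9 carries the positive charge and holds a double bond to C5, a methylene end outside the ring. The second molecule, `C/[CH:2]=[CH:8]\OC(F)(F)F`, has its double bond between C2 and C8. Each of these two carbons bears one hydrogen, and the methyl group and the oxygen of the trifluoromethoxy group are drawn cis across that double bond. In the first molecule, C5, N9 and N7 make a chain of three atoms with N9 in the middle. The new bond C5-C2 forms at one end of that chain, and the new bond N7-C8 forms at the other. C5-N9 drops to a single bond, and C2-C8 drops to a single bond. In the product, `C[C@H:2]1[CH2:5][N:9]2CCC(=O)[N:7]2[C@H:8]1OC(F)(F)F`, N7 and N9 are neutral. Its new five-membered ring holds C2, C5, N9, N7 and C8, and it shares both nitrogens with the first ring. The product is drawn with a defined configuration at C2 and at C8. All barriers rest on electronic energies from B3LYP-D3(BJ)/def2-SVP; no structure was relaxed in a solvent model: each such model acts on the gas-phase geometries as they are; a barrier is counted from the separated molecules. This step has a barrier of 6.3 kcal/mol in the gas phase and one of 9.9 kcal/mol in a conductor-like polarizable continuum model of acetonitrile: the change of medium shifts the barrier by +3.6 kcal/mol. Among the steps counted for the class, 221 in all, the barrier shifts by a median of +3.0 kcal/mol, in eight of ten steps by +1.4 kcal/mol to +5.1 kcal/mol; this step belongs to those counted and lies within that span. Should a further step of the class come up, the barrier in the conductor-like model of acetonitrile is estimated as the one in the gas phase plus 3.0 kcal/mol; the margin on that is 2.1 kcal/mol (so far does the span reach from its median); the margin takes up the spread of the shift: how near a continuum model comes to a real solvent is another matter; at 2.1 kcal/mol the margin is over half of the median's 3.0 kcal/mol: the rule says which way the barrier shifts rather than how far. Taking this step as the case, 6.3 kcal/mol plus 3.0 kcal/mol is 9.3 kcal/mol; the calculation in the conductor-like model of acetonitrile gives 9.9 kcal/mol, and that leaves 0.6 kcal/mol, inside the margin; the barrier in the gas phase, left as it is, lies 3.6 kcal/mol from the value computed in the conductor-like model of acetonitrile.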